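In `O=C(C(F)(F)F)[CH:8]=[CH2:1].C[C:10](=[O:4])[O:5][OH:3]>>O=C(C(F)(F)F)[C@H:8]1[CH2:1][O:3]1.C[C:10]([OH:4])=[O:5]`, the alkene carbon C8 carries a ketone carbonyl, and the trifluoromethyl group sits on the far side of that carbonyl, two bonds from C8. C8 also bears one hydrogen, while C1 is a methylene end with hydrogens as its sole substituents. Neither alkene carbon bears a heteroatom on the left of the arrow. The partner is peracetic acid. Its C10 carries a methyl group, the carbonyl oxygen O4 and the peroxide oxygen O5. O5 is joined to O3, the terminal oxygen of the peroxide chain, and O3 bears H3.

The right of the arrow shows where these atoms end up. The ketone `O=C([C@H:8]1[CH2:1][O:3]1)C(F)(F)F` holds a three-membered ring of two carbons and one oxygen, and its carbonyl and trifluoromethyl group are as they were. The oxygen in that ring is O3, which has left the peroxide chain: O3-O5 breaks, C1-O3 forms and C8-O3 forms. The alkene carbons now share this oxygen, and C1-C8 drops to a single bond. O3 has two bonds to carbon in the product, so O3-H3 breaks. H3 ends on O4, the carbonyl oxygen of the same molecule, and H3-O4 forms. The acid `C[C:10](=[O:5])[OH:4]` therefore has its two oxygens in exchanged roles: C10-O4 drops to a single bond, and O5-C10 rises to a double bond. Counted as drawn, three bonds form and two break, all in the same step.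

Each number in a solvent rests on single points at the gas-phase geometries, in electronic energy at B3LYP-D3(BJ)/def2-SVP, and is set against the gas phase; the barrier is counted from the complex of the two partners; up to 0.5 kcal/mol counts as about the same. For the saddle point of this step the calculation finds a barrier of 25.2 kcal/mol in the gas phase. The conductor-like model lowers the barrier by 2.2 kcal/mol in acetonitrile and lowers it by 1.2 kcal/mol in toluene. SMD lowers the barrier by 2.0 kcal/mol in acetonitrile and lowers it by 1.2 kcal/mol in toluene. The conductor-like model and SMD lie within 0.5 kcal/mol of each other in the barrier, for each solvent. Neither the methyl group on C10 nor the trifluoromethyl group has a bond that changes in this step. By charge is meant the IAO charge. The named atoms as drawn are C1 and C8 of the alkene and C10, O3, O4, O5 and H3 of peracetic acid; at them C1-O3, C8-O3 and H3-O4 form, O3-H3 and O3-O5 break, C1-C8 and C10-O4 drop to a single bond, and O5-C10 rises to a double bond. Signs aside, the named atoms bear about as much charge at the transition state as at the reactant end of the path. Of every 100 steps computed alike whose named atoms bear about as much charge, signs aside, at the transition state, acetonitrile in the conductor-like model lowers the barrier in 46, leaves it about the same in 36 and raises it in 18: this step is one of the 46 with the lower barrier; in SMD acetonitrile lowers this step's barrier.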